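`CCc1cccc([C:3]#[N+:6][S-:9])c1.Cl[C:8]#[CH:2]`

The structures as drawn put a phenyl ring on C3, a chlorine atom on C8 and a hydrogen atom on C2: `CCc1cccc([C:3]#[N+:6][S-:9])c1.Cl[C:8]#[CH:2]>>CCc1cccc(-[c:3]2[n:6][s:9][c:8](Cl)[cH:2]2)c1`. The step drawn here, read from left to right, is a 1,3-dipolar cycloaddition of a nitrile sulfide to an alkyne. The nitrile sulfide `CCc1cccc([C:3]#[N+:6][S-:9])c1` has a chain of three atoms, C3, N6 and S9, with a triple bond between C3 and N6, a formal positive charge on N6 and a formal negative charge on S9. Its phenyl ring carries an ethyl group meta to C3. S9 is terminal, bonded to N6 alone. The alkyne `[CH:2]#[C:8]Cl` is a two-carbon unit with a triple bond between C2 and C8. The product `CCc1cccc(-[c:3]2[cH:2][c:8](Cl)[s:9][n:6]2)c1` is a neutral isothiazole, a five-membered ring with one nitrogen atom and one sulfur atom side by side. Its ring runs from C3 through N6, S9, C8 and C2 back to C3. Two bonds are new on the product side: C3-C2 and S9-C8. The triple bonds C3-N6 and C2-C8 of the two reactants stand in the product as ring bonds. The formal charges on N6 and S9 are gone. Both levels are run on one set of geometries, from B3LYP-D3(BJ)/def2-SVP; all energies are electronic energies in the gas phase; reaction energies are differences between the separate, relaxed molecules of the two sides. The reaction energy of this step is -76.5 kcal/mol at B3LYP/def2-SVP, -83.8 kcal/mol at B3LYP-D3(BJ)/def2-SVP: a shift of -7.3 kcal/mol. For this class (396 counted steps), the median shift is -8.8 kcal/mol and eight of ten fall between -10.6 kcal/mol and -7.0 kcal/mol; among those counted, this step lies inside that span. As to a further step of the class, take 8.8 kcal/mol off its reaction energy at B3LYP/def2-SVP to estimate the one at B3LYP-D3(BJ)/def2-SVP, give or take 1.8 kcal/mol, that span's farthest reach from its median; it is the shift's spread that the margin measures: how near either level comes to the true value is another matter. On this step: -76.5 kcal/mol less 8.8 kcal/mol gives -85.3 kcal/mol, where B3LYP-D3(BJ)/def2-SVP gives -83.8 kcal/mol; the two values lie 1.5 kcal/mol apart, inside the margin.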